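Drawn in full, the reaction is `Brc1ccc([CH2:1][OH:5])cc1.COC[C:9](C)=[O:4]>>Brc1ccc([CH:1]=[O:5])cc1.COC[C@@H:9](C)[OH:4]`. On the left, C1 bears a para-bromophenyl ring, the hydroxyl oxygen O5 and the hydrogen H1, and H5 sits on O5. In the partner, C9 carries a methyl group, a methoxymethyl group and the carbonyl oxygen O4. H1-C1 and O5-H5 break, while H1-C9 and H5-O4 form. C1-O5 rises to a double bond and C9-O4 drops to a single bond.

The step drawn here, read from left to right, is an uncatalysed transfer of two hydrogens from an alcohol to a carbonyl group.

The forecaster pictured both hydrogens moving in one concerted motion through a cyclic arrangement of atoms. It reasoned that this arrangement would be strongly constrained. It expected a costly passage with no metal or acid to polarise the carbonyl. The aryl group on C1 should help somewhat, since the carbonyl forming at C1 would be conjugated with the ring. The methoxymethyl group on C9 should make the ketone slightly more electrophilic, and that should ease the step a little.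

For the overall exchange, a primary alcohol and a ketone would go over to an aldehyde and a secondary alcohol. The forecaster reasoned that the two alkyl substituents of the ketone would stabilise it beyond an aldehyde. It expected conjugation of the new aldehyde with the ring to offset part of this cost. The alkoxy oxygen next to the ketone was thought to offset a further part. The forecaster concluded that the exchange would still cost energy on balance.

The setting, unless another is named: electronic energy, ωB97M-V/def2-TZVP//B3LYP-D3(BJ)/def2-SVP, the gas phase, with a barrier measured from the separated molecules.

For the saddle point of this step, the calculation gives a 24.8 kcal/mol barrier at ωB97M-V/def2-TZVP//B3LYP-D3(BJ)/def2-SVP in the gas phase, in electronic energy, above the separated molecules. As for the height of the climb, the blind forecast of 38.0 kcal/mol for the barrier in electronic energy above the separated molecules at ωB97M-V/def2-TZVP//B3LYP-D3(BJ)/def2-SVP in the gas phase turned out 13.2 kcal/mol too high.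

The same structures can be taken through the other levels. With the saddle point and the minima on both sides kept as optimised at B3LYP-D3(BJ)/def2-SVP, the barrier in electronic energy above the separated molecules in the gas phase comes to 14.7 kcal/mol at B3LYP-D3(BJ)/def2-SVP, 26.8 kcal/mol at B3LYP/6-31G(d), 20.5 kcal/mol at B3LYP-D3(BJ)/def2-TZVP and 24.8 kcal/mol at ωB97M-V/def2-TZVP. Relative to the level that supplied the geometries, going from B3LYP-D3(BJ)/def2-SVP to B3LYP/6-31G(d)//B3LYP-D3(BJ)/def2-SVP, in electronic energy in the gas phase, raises the barrier, counted from the separated molecules, by 12.1 kcal/mol. Likewise, going from B3LYP-D3(BJ)/def2-SVP to B3LYP-D3(BJ)/def2-TZVP//B3LYP-D3(BJ)/def2-SVP, in electronic energy in the gas phase, raises the barrier, counted from the separated molecules, by 5.8 kcal/mol.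

The path ends in the products. It shows a 3.8 kcal/mol reaction energy at ωB97M-V/def2-TZVP//B3LYP-D3(BJ)/def2-SVP in the gas phase, in electronic energy, between the minima at the two ends of the path. It also shows a 3.9 kcal/mol reaction energy at B3LYP-D3(BJ)/def2-SVP in the gas phase, in electronic energy, between the minima at the two ends of the path. The separated molecules give a -2.3 kcal/mol reaction energy at ωB97M-V/def2-TZVP//B3LYP-D3(BJ)/def2-SVP in the gas phase, in electronic energy, between the separate, relaxed molecules of the two sides. The blind forecast of 2.0 kcal/mol for the reaction energy in electronic energy between the separate, relaxed molecules of the two sides at ωB97M-V/def2-TZVP//B3LYP-D3(BJ)/def2-SVP in the gas phase turned out 4.3 kcal/mol too high.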